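`c1coc(/[CH:3]=[CH:5]/[CH:1]=[CH2:6])c1.N#C/[CH:9]=[CH:7]\C#N`

Six carbon atoms make up the ring of reacting atoms at the saddle point: C6, C1, C5 and C3 of the diene `C=C/C=C/c1ccco1`, and C7 and C9 of its partner `N#C/C=C\C#N`. With labels the reaction is `c1coc(/[CH:3]=[CH:5]/[CH:1]=[CH2:6])c1.N#C/[CH:9]=[CH:7]\C#N>>N#C[C@H:9]1[CH2:6][CH:1]=[CH:5][C@@H:3](c2ccco2)[C@H:7]1C#N`. The changes of bonding can be read from the drawn structures.

Which bonds are new? C6-C9 forms at the methylene end of the diene. C3-C7 forms at the carbon that bears the furyl ring. Both C7 and C9 carry a cyano group.

What happens to the bonds already there? C6-C1 drops to a single bond, and C5-C3 drops to a single bond as well. C1-C5 rises to a double bond. C9-C7 drops to a single bond. The product `N#C[C@H]1[C@@H](C#N)CC=C[C@H]1c1ccco1` is thus a cyclohexene with the furyl group and two cyano groups on neighbouring ring carbons. The approach at the saddle point is endo.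

Where do the geometries come from? The saddle point and the minima on both sides were optimised at B3LYP-D3(BJ)/def2-SVP in the gas phase. The other two levels are single points on those same structures.

How are the energies counted? A convention comes before any value: unless something else is named, an energy here is an electronic energy at B3LYP-D3(BJ)/def2-SVP in the gas phase, and a barrier is counted from the separated molecules.

How high is the barrier at the geometry's own level? For this cycloaddition the calculation finds a barrier of 9.5 kcal/mol in electronic energy above the separated molecules at B3LYP-D3(BJ)/def2-SVP in the gas phase.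

What do the two single-point levels give for the same climb? With the basis set of the geometry kept, the result is a barrier of 13.2 kcal/mol in electronic energy above the separated molecules at ωB97X-D/def2-SVP//B3LYP-D3(BJ)/def2-SVP in the gas phase. The remaining level yields a barrier of 14.6 kcal/mol in electronic energy above the separated molecules at ωB97X-D/6-311+G(d,p)//B3LYP-D3(BJ)/def2-SVP in the gas phase.

What about the energy of the whole step? At the geometry's own level the ring closure comes with a reaction energy of -37.1 kcal/mol in electronic energy between the separate, relaxed molecules of the two sides at B3LYP-D3(BJ)/def2-SVP in the gas phase. The first single-point level has a reaction energy of -47.9 kcal/mol in electronic energy between the separate, relaxed molecules of the two sides at ωB97X-D/def2-SVP//B3LYP-D3(BJ)/def2-SVP in the gas phase. The second has a reaction energy of -43.9 kcal/mol in electronic energy between the separate, relaxed molecules of the two sides at ωB97X-D/6-311+G(d,p)//B3LYP-D3(BJ)/def2-SVP in the gas phase.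

How far does each barrier stand from that of the geometry's own level? Set against B3LYP-D3(BJ)/def2-SVP, ωB97X-D/def2-SVP//B3LYP-D3(BJ)/def2-SVP raises the barrier, counted from the separated molecules, by 3.7 kcal/mol, both in electronic energy in the gas phase. Set against B3LYP-D3(BJ)/def2-SVP, ωB97X-D/6-311+G(d,p)//B3LYP-D3(BJ)/def2-SVP raises the barrier, counted from the separated molecules, by 5.1 kcal/mol, both in electronic energy in the gas phase.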